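What happens to the bonds in `N#Cc1cccc([N+:4](=[CH2:3])[CH-:5]/[CH:9]=[CH:6]\[CH3:1])c1>>N#Cc1cccc([N:4]([CH3:3])/[CH:5]=[CH:9]\[CH:6]=[CH2:1])c1`, where does the transition state lie, and how high is the barrier?

H1-C3 has to form and H1-C1 has to break. The step drawn here, read from left to right, is a [1,6] shift of hydrogen from a methyl group, cis to the dipole on the far carbon of the vinyl group, to the methylene end of a vinyl azomethine ylide, giving an N-methyl-1-aminodiene. H1 starts on C1, the methyl carbon at the end of the chain, and ends on C3, the methylene carbon on N4. Between C1 and C3 lie C6, C9, C5 and N4. As drawn, C1-C6 rises to a double bond and C9-C5 rises to a double bond, while C6-C9 drops to a single bond and N4-C3 drops to a single bond. N4 bears a positive formal charge and C5 a negative one in the reactant; the product has neither. N4 also carries a benzene ring with a cyano group meta to N4.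

Several points are open. Is H1 nearer C1 or C3 at the transition state? Which of the two bonds to H1 has come further? What charge does H1 carry on its way? Where between reactant and product does the saddle point lie, how high is it, and where does the step end?

The optimised reactant has H1-C1 at 1.12 Å at the reactant end of the path. At the transition state, H1-C1 at the transition state, 1.24 Å, is shorter than H1-C3, 1.58 Å. For the progress of these bonds, the charges are IAO charges and the bond orders are of Wiberg's kind, in the IAO basis, at B3LYP-D3(BJ)/def2-SVP. H1-C3 has made 27% of its change in bond order at the transition state, and H1-C1 has made 29% of its change in bond order. H1-C1 and H1-C3 are about equally far along at the transition state. Along the chain, the saddle point has a bond order of 1.26 for C1-C6 at the transition state and a bond order of 1.40 for C9-C5. The remaining two chain bonds stand at a bond order of 1.50 for C6-C9 and a bond order of 1.22 for N4-C3.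

Now the moving atom: H1 carries a charge of 0.13 e on H1 at the reactant end of the path and then a charge of 0.14 e on H1 at the transition state.

As for the position on the path, the saddle point is early. For the course of the whole change, along the path the bonds change in one stage.

Now the energies. Here the level is ωB97M-V/def2-TZVP//B3LYP-D3(BJ)/def2-SVP in the gas phase, energies are told in electronic energy and a barrier is measured from the reactant at its lowest located minimum, save where something else is named. The climb to the saddle point comes out as a barrier of 7.4 kcal/mol at ωB97M-V/def2-TZVP//B3LYP-D3(BJ)/def2-SVP in the gas phase, in electronic energy, above the reactant at its lowest located minimum. The step ends with a -31.1 kcal/mol reaction energy at ωB97M-V/def2-TZVP//B3LYP-D3(BJ)/def2-SVP in the gas phase, in electronic energy, between the reactant and the product, each at its lowest located minimum.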